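`C[C:4](=[O:2])[SiH2:7]c1ccc(Br)cc1`

The carbonyl carbon C4 carries a methyl group, a double bond to O2 and the silicon Si7, and Si7 itself bears two hydrogens and a para-bromophenyl ring. The reaction is `C[C:4](=[O:2])[SiH2:7]c1ccc(Br)cc1>>C[C:4][O:2][SiH2:7]c1ccc(Br)cc1`. As drawn, from left to right, this step is a 1,2-shift of silicon from carbon to oxygen in an acylsilane. Si7-O2 forms and Si7-C4 breaks, the C4-O2 double bond drops to a single bond, and C4 is left with two neighbours, the methyl carbon and O2. The aryl ring and its bromine stay untouched.

The forecaster reasoned that the new silicon-oxygen bond would be much stronger than the silicon-carbon bond it replaced. It judged that the lost carbonyl double bond and the divalent carbon would weigh more heavily. A lone pair on O2 should ease that cost by donation into the empty orbital on C4. The forecaster concluded that the product would still lie clearly above the reactant. The forecaster pictured silicon bridging C4 and O2 at the saddle point, and it expected a small geometric reorganisation. The barrier should then stand not far above the product energy.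

For the energies, the level is ωB97M-V/def2-TZVP//B3LYP-D3(BJ)/def2-SVP in the gas phase and the energies are given in electronic energy, unless something else is named; a barrier is counted from the reactant at its lowest located minimum. The calculation places the saddle point at a barrier of 27.1 kcal/mol in electronic energy above the reactant at its lowest located minimum at ωB97M-V/def2-TZVP//B3LYP-D3(BJ)/def2-SVP in the gas phase. The blind forecast of 28.0 kcal/mol for the barrier in electronic energy above the reactant at its lowest located minimum at ωB97M-V/def2-TZVP//B3LYP-D3(BJ)/def2-SVP in the gas phase came out 0.9 kcal/mol too high, which counts as a hit.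

A second starting point gives a barrier of 26.8 kcal/mol in electronic energy above the minimum at the reactant end of the path at ωB97M-V/def2-TZVP//B3LYP-D3(BJ)/def2-SVP in the gas phase.

The same geometries can also be taken to other levels. Their own level yields a barrier of 34.8 kcal/mol in electronic energy above the reactant at its lowest located minimum at B3LYP-D3(BJ)/def2-SVP in the gas phase. Against that value, in electronic energy in the gas phase, the change from B3LYP-D3(BJ)/def2-SVP to B3LYP-D3(BJ)/def2-TZVP//B3LYP-D3(BJ)/def2-SVP lowers the barrier, counted from the reactant at its lowest located minimum, by 3.6 kcal/mol. In electronic energy in the gas phase, the change from B3LYP-D3(BJ)/def2-SVP to PBE0-D3(BJ)/def2-SVP//B3LYP-D3(BJ)/def2-SVP moves the barrier, counted from the reactant at its lowest located minimum, by 0.4 kcal/mol, which counts as about the same.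

The step leads to a divalent carbon at C4. The path closes with a reaction energy of 25.7 kcal/mol in electronic energy between the minima at the two ends of the path at ωB97M-V/def2-TZVP//B3LYP-D3(BJ)/def2-SVP in the gas phase. The separate molecules give a reaction energy of 26.0 kcal/mol in electronic energy between the separate, relaxed molecules of the two sides at ωB97M-V/def2-TZVP//B3LYP-D3(BJ)/def2-SVP in the gas phase. The blind forecast of 17.0 kcal/mol for the reaction energy in electronic energy between the separate, relaxed molecules of the two sides at ωB97M-V/def2-TZVP//B3LYP-D3(BJ)/def2-SVP in the gas phase came out 9.0 kcal/mol too low.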